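A: Faced with `CC(C)[C@:6](C)([CH3:7])[Se@@:2](C)=[O:1]>>CC(C)[C:6](C)=[CH2:7].C[Se:2][OH:1]`, the forecaster thought of one concerted cyclic move in which O1 would take H7 from C7 while C6-Se2 would break.

B: The step drawn here, read from left to right, is a selenoxide syn elimination. Before we go on, read me the left side.

A: C6 carries a methyl group, an isopropyl group, C7 and Se2. Se2 carries O1 and a methyl group of its own. H7 is one of the three hydrogens on C7.

B: And what has to change to reach the right side?

A: H7-O1 forms, while H7-C7 and C6-Se2 break. C7-C6 rises to a double bond in the alkene `[CH2:7]=[C:6](C)C(C)C`, Se2-O1 drops to a single bond, and Se2, O1 and H7 end up together in `C[Se]O`.

B: What did the forecaster make of the height of the barrier?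

A: The forecaster reasoned that the carbon-selenium bond would be long and weak and that the selenoxide oxygen would be strongly basic. It thought the fully substituted C6 should part with selenium readily. It judged that the hydrogens on the terminal carbon should be easy to reach and that the methyl group on selenium should be small enough to leave the cyclic geometry open. It concluded that all of this should ease the climb.

B: And the geometry at the top of that climb?

A: The forecaster expected C6-Se2 to be clearly stretched from its normal length and still intact. H7 should stand roughly midway between C7 and O1. The forecaster judged that the bond orders should be intermediate, with the transition state central.

B: Now the calculation. What are the two ends of the step worth, and how high is the climb?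

A: Energies are given in electronic energy with zero-point energy at ωB97M-V/def2-TZVP//B3LYP-D3(BJ)/def2-SVP in the gas phase, unless something else is named, and a barrier is counted from the reactant at its lowest located minimum. Between the two sides the calculation has a reaction energy of -0.5 kcal/mol in electronic energy with zero-point energy between the separate, relaxed molecules of the two sides at ωB97M-V/def2-TZVP//B3LYP-D3(BJ)/def2-SVP in the gas phase. The climb itself is a barrier in electronic energy with zero-point energy above the reactant at its lowest located minimum at ωB97M-V/def2-TZVP//B3LYP-D3(BJ)/def2-SVP in the gas phase that comes to 21.1 kcal/mol. The blind forecast of 18.0 kcal/mol for the barrier in electronic energy with zero-point energy above the reactant at its lowest located minimum at ωB97M-V/def2-TZVP//B3LYP-D3(BJ)/def2-SVP in the gas phase was 3.1 kcal/mol too low.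

B: Is the structure at the top a true saddle point?

A: The optimised structure has a single imaginary frequency of 873i cm-1. Of the stretching of the three forming and breaking bonds in the imaginary mode, H7-O1 makes up 56%. Of the stretching of the three forming and breaking bonds in the imaginary mode, H7-C7 makes up 43%. Of the stretching of the three forming and breaking bonds in the imaginary mode, C6-Se2 makes up 1%.

B: Take the distances one at a time, starting with the bond to oxygen.

A: The transition state has an H7-O1 distance of 1.33 Å at the transition state. The forecast of 1.30 Å for H7-O1 was 0.03 Å too short, which counts as a hit.

B: The carbon that gives up the hydrogen?

A: That bond runs from an H7-C7 distance of 1.10 Å at the reactant end of the path to an H7-C7 distance of 1.29 Å at the transition state.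

B: And the bond to selenium?

A: Here the path runs from a C6-Se2 distance of 2.06 Å at the reactant end of the path to a C6-Se2 distance of 2.60 Å at the transition state. The forecast of 2.35 Å for C6-Se2 was 0.25 Å too short.

B: What happens to the charges on the atoms around the ring of moving bonds?

A: The bond orders are of Wiberg's kind, in the IAO basis and the charges are IAO charges, at B3LYP-D3(BJ)/def2-SVP. Selenium goes from a charge of 1.04 e on Se2 at the reactant end of the path to a charge of 0.65 e on Se2 at the transition state. Oxygen goes from a charge of -0.87 e on O1 at the reactant end of the path to a charge of -0.72 e on O1 at the transition state. The carbon that parts from selenium goes from a charge of -0.07 e on C6 at the reactant end of the path to a charge of 0.07 e on C6 at the transition state.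

B: Is this one move along the path, or several?

A: Along the path the bonds change in one stage, and along the path H7-C7 and H7-O1 change together.

B: Then how far have the bonds come at the top?

A: The transition state shows an H7-O1 bond order of 0.37 at the transition state, an H7-C7 bond order of 0.53 and a C6-Se2 bond order of 0.38. Beside them stands a C7-C6 bond order of 1.31. H7-C7 and H7-O1 are about equally far along at the transition state. C6-Se2 has made 51% of its change in bond order at the transition state. On average the three forming and breaking bonds stand at 46% of their change in bond order. The blind forecast that the transition state would be central holds: the transition state is central.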